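The forecaster thought first of a small nitrogen ring that would open while a carbamoyl group changes its point of attachment. Before weighing that thought, what do the drawn structures themselves say? The reactant is `C=[C:8]1N[C:2]1(N)[O:6][C:7](N)=O` and the product is `C=[C:8](N[C:2](N)=[O:6])[C:7](N)=O`. In the reactant C2 and C8 sit in a three-membered ring with a nitrogen atom. C2 also carries an amino group and O6. O6 is bonded to C7, the carbon of a carbamoyl group, and C8 carries an exocyclic methylene group. In the product the ring is gone. C2-C8 breaks, C7-O6 breaks, and C7-C8 forms. C2-O6 rises to a double bond. The four reacting atoms make a ring of four at the saddle point.

What did the forecaster make of this? The forecaster reasoned that the nitrogen lone pairs at C2 would cushion the loss of the ring bond. It reasoned that the emerging carbonyl group at C2 would be strongly stabilised, and that opening the small ring would add driving force. The forecaster argued that the exocyclic double bond should let C8 accept the carbamoyl carbon without becoming a true carbanion. On the barrier, the forecaster concluded that these helps should keep it moderate. On the look of the saddle point, the forecaster reasoned that two bonds break while only one forms, and that the new carbonyl group would not be developed there. The forecaster expected a central transition state. It expected the ring bond to be stretched beyond its normal length without being severed, and it expected the carbamate carbon-oxygen bond to be lengthened as well.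

What has to be known first is the geometry. The calculation gives C2-C8 at 1.83 Å and C7-O6 at 1.58 Å and C7-C8 at 2.08 Å at the transition state. Lengths alone do not say how much bonding remains, and a second measure is needed: by bond order is meant the Wiberg bond order in the IAO basis, by charge the IAO charge, at B3LYP-D3(BJ)/def2-SVP on the data set's geometries. On that measure the calculation gives a bond order of 0.39 for C2-C8 at the transition state and a bond order of 0.33 for C7-C8. For the two breaking bonds side by side, the bond order of C7-O6 at the transition state, 0.65, is larger than that of C2-C8, 0.39. How far has each bond come? On the ring bond, C2-C8 has made 59% of its change in bond order at the transition state. On the other two, C7-O6 has made 37% of its change in bond order, and C7-C8 has made 34% of its change in bond order. For all three, the three forming and breaking bonds have made 43% of their change in bond order on average. Where does the charge sit? The calculation puts 0.51 e on C2 and -0.43 e on O6.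

Now the energies, and a convention is needed before any of them: unless something else is named, an energy here is an electronic energy at B3LYP-D3/TZVP in the gas phase, and a barrier is counted from the reactant as the data set optimised it on its own. The saddle point and the energies, at B3LYP-D3/TZVP, come from the RGD1 data set, which assigned the saddle point to this reaction with a trained classifier and reports no path followed from it at a DFT level; ours, on the data set's geometries, are the bond orders and charges, at B3LYP-D3(BJ)/def2-SVP. The data set lists this step in the opposite direction: the side told here as the reactant is the one that it lists as the product, and the barrier told here is counted from the data set's own energies of the saddle point and of that side. How high is the climb? The calculation gives a 52.4 kcal/mol barrier in electronic energy at B3LYP-D3/TZVP in the gas phase (above the reactant as the data set optimised it on its own). What lies on the other side? The calculation gives a reaction energy of -55.1 kcal/mol in electronic energy at B3LYP-D3/TZVP in the gas phase (between the molecules of the two sides, each as the data set optimised it on its own). For the way back it gives a 107.6 kcal/mol reverse barrier in electronic energy at B3LYP-D3/TZVP in the gas phase (above the product as the data set optimised it on its own).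

That leaves the verdicts, item by item. On the position of the saddle point: the blind forecast that the transition state would be central holds: the transition state is central. On the ring bond: the blind forecast of 2.05 Å for C2-C8 at the transition state is 0.22 Å longer than the calculated value. On the carbamate bond: the forecast of 1.85 Å for C7-O6 is 0.27 Å longer than the calculated value. On the height: the blind forecast of 28.0 kcal/mol for the barrier in electronic energy at B3LYP-D3/TZVP in the gas phase (above the reactant as the data set optimised it on its own) lies 24.4 kcal/mol under the calculated value.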